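`FC(F)(F)[C:1]#[CH:2].c1ccc2c(c1)O[B:7]([Br:4])O2`

Notes to self: one saddle point, three levels.

The alkyne carries a trifluoromethyl group on C1 and a hydrogen on C2. The boron partner has B7 bonded to Br4 and to two oxygens, and those oxygens tie B7 into a five-membered ring with two neighbouring carbons of a benzene ring. Written out, the step is `FC(F)(F)[C:1]#[CH:2].c1ccc2c(c1)O[B:7]([Br:4])O2>>FC(F)(F)/[C:1](=[CH:2]/[B:7]1Oc2ccccc2O1)[Br:4]`. As drawn, from left to right, this step is a haloboration of an alkyne, boron and the halogen adding to one side over four centres. Reading the product side: B7 ends up on C2, beside the hydrogen, and Br4 ends up on C1, beside the trifluoromethyl group. So two bonds form, C2-B7 and C1-Br4, and B7-Br4 breaks in the same step. C2-C1 is drawn triple on the left and double on the right.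

The saddle point and the minima on both sides were optimised at B3LYP-D3(BJ)/def2-SVP. The levels M06-2X/6-31G(d) and ωB97X-D/def2-TZVP enter as single points on those structures. What does going to each of these two levels do to the barrier? How high is the barrier at each of the three? And what becomes of the reaction energy across the same set?

Ground rule for these notes: unless something else is named, barriers are counted from the separated molecules and given in electronic energy, in the gas phase, at B3LYP-D3(BJ)/def2-SVP.

Shifts come next, taking the two single-point levels in turn. For the first of them, from B3LYP-D3(BJ)/def2-SVP to M06-2X/6-31G(d)//B3LYP-D3(BJ)/def2-SVP the barrier, counted from the separated molecules, rises by 6.2 kcal/mol; both barriers are in electronic energy in the gas phase. For the second, from B3LYP-D3(BJ)/def2-SVP to ωB97X-D/def2-TZVP//B3LYP-D3(BJ)/def2-SVP the barrier, counted from the separated molecules, rises by 8.7 kcal/mol; both barriers are in electronic energy in the gas phase.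

Now the barriers themselves, starting from the level that found the structures. The calculation gives a 25.8 kcal/mol barrier above the separated molecules, in electronic energy at B3LYP-D3(BJ)/def2-SVP in the gas phase. Next on my list comes a 32.0 kcal/mol barrier above the separated molecules, in electronic energy at M06-2X/6-31G(d)//B3LYP-D3(BJ)/def2-SVP in the gas phase. The last entry is a 34.5 kcal/mol barrier above the separated molecules, in electronic energy at ωB97X-D/def2-TZVP//B3LYP-D3(BJ)/def2-SVP in the gas phase.

The two ends of the step remain, with the reactants and the product each taken as separate molecules. Same order of levels again. The optimised minima give a reaction energy that comes to -31.0 kcal/mol between the separate, relaxed molecules of the two sides, in electronic energy at B3LYP-D3(BJ)/def2-SVP in the gas phase. The first set of single points gives a reaction energy that comes to -29.5 kcal/mol between the separate, relaxed molecules of the two sides, in electronic energy at M06-2X/6-31G(d)//B3LYP-D3(BJ)/def2-SVP in the gas phase. The second set gives a reaction energy that comes to -26.6 kcal/mol between the separate, relaxed molecules of the two sides, in electronic energy at ωB97X-D/def2-TZVP//B3LYP-D3(BJ)/def2-SVP in the gas phase.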